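Which bonds have to be made and broken in `COC[C:4]#[N+:5][CH-:3][C:9](C#N)=[CH2:1]>>COC[C:4]1=[N:5][CH:3]=[C:9](C#N)[CH2:1]1`? C4-C1 forms, and the drawing marks no bond as broken outright. C3-C9 rises to a double bond and C9-C1 drops to a single bond. C4-N5 is drawn triple on the left and double on the right. The product holds a ring of five atoms. The step drawn here, read from left to right, is a 1,5-electrocyclisation of a C-vinyl nitrile ylide.

What has to be known next is how high the climb to the saddle point is, and a sceptic stops at that phrase straight away. One saddle point can carry several barriers, all of them correct. Which energy is meant? Counted from where? Does the answer move once vibrations enter, and by how much? The zero and the kind of energy have to be fixed before any value is quoted.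

What follows is electronic energy at ωB97M-V/def2-TZVP on geometries from B3LYP-D3(BJ)/def2-SVP in the gas phase, with each barrier counted from the minimum at the reactant end of the path, wherever nothing else is named. On that footing the calculation gives a 9.9 kcal/mol barrier above the minimum at the reactant end of the path, in electronic energy at ωB97M-V/def2-TZVP//B3LYP-D3(BJ)/def2-SVP in the gas phase.

What happens when the vibrations are brought in? Zero-point energy is the vibrational energy that a molecule retains in its lowest vibrational state. With that term included, the step has a 9.7 kcal/mol barrier above the minimum at the reactant end of the path, in electronic energy with zero-point energy at ωB97M-V/def2-TZVP//B3LYP-D3(BJ)/def2-SVP in the gas phase. The same question can be put to the energies of the geometry level, and there the barrier, counted from the minimum at the reactant end of the path, moves by 0.2 kcal/mol when electronic energy with zero-point energy takes the place of electronic energy at B3LYP-D3(BJ)/def2-SVP in the gas phase: the two values count as about the same.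

Enthalpy is the next term to ask about. Here the computed step shows a 9.0 kcal/mol barrier above the minimum at the reactant end of the path, in enthalpy at ωB97M-V/def2-TZVP//B3LYP-D3(BJ)/def2-SVP in the gas phase. Checked once again against the geometry level, the barrier, counted from the minimum at the reactant end of the path, moves by 0.9 kcal/mol when enthalpy takes the place of electronic energy at B3LYP-D3(BJ)/def2-SVP in the gas phase: the two values count as about the same.

What does free energy say? With the harmonic treatment, the step has an 11.0 kcal/mol barrier above the minimum at the reactant end of the path, in free energy (harmonic, 1 atm) at ωB97M-V/def2-TZVP//B3LYP-D3(BJ)/def2-SVP in the gas phase. Against the geometry level, the barrier, counted from the minimum at the reactant end of the path, rises by 1.1 kcal/mol when free energy (harmonic, 1 atm) takes the place of electronic energy at B3LYP-D3(BJ)/def2-SVP in the gas phase. Does the handling of the low modes matter? Treated by the other scheme, they give a 10.5 kcal/mol barrier above the minimum at the reactant end of the path, in free energy (low modes after Grimme, 1 atm) at ωB97M-V/def2-TZVP//B3LYP-D3(BJ)/def2-SVP in the gas phase.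

One choice remains open: what does the standard state do? On the other standard state, the harmonic treatment gives an 11.0 kcal/mol barrier above the minimum at the reactant end of the path, in free energy (harmonic, 1 M) at ωB97M-V/def2-TZVP//B3LYP-D3(BJ)/def2-SVP in the gas phase. The scheme for the low modes, on that same state, gives a 10.5 kcal/mol barrier above the minimum at the reactant end of the path, in free energy (low modes after Grimme, 1 M) at ωB97M-V/def2-TZVP//B3LYP-D3(BJ)/def2-SVP in the gas phase.

Where does the step lead? The step has a reaction energy of -51.4 kcal/mol between the minima at the two ends of the path, in electronic energy at ωB97M-V/def2-TZVP//B3LYP-D3(BJ)/def2-SVP in the gas phase. The geometry level gives a reaction energy of -43.5 kcal/mol between the minima at the two ends of the path, in electronic energy at B3LYP-D3(BJ)/def2-SVP in the gas phase.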